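The bonds to make and break stand in `C[C:4]([CH3:9])=[CH:6][C-:8](C)[N+:3]#[C:10]c1ccc(F)cc1>>C[C:4](=[CH2:9])/[CH:6]=[C:8](C)\[N:3]=[CH:10]\c1ccc(F)cc1`: H9-C10 forms and H9-C9 breaks. As drawn, from left to right, this step is a [1,6] shift of hydrogen from a methyl group, cis to the dipole on the far carbon of the vinyl group, to the nitrile carbon of a C-vinyl nitrile ylide, giving a 2-azatriene. What are you looking at in the reactant, `C[C:4]([CH3:9])=[CH:6][C-:8](C)[N+:3]#[C:10]c1ccc(F)cc1`? Start at the aromatic end of the chain. A phenyl ring, with fluorine para to its point of attachment, hangs on C10, and C10 bears no hydrogen at all. C10 is triple-bonded to N3, and N3 carries the formal plus charge. N3 is joined to C8, which carries the formal minus charge and a methyl group. What comes next along the chain? C8 is joined to C6, a carbon with one hydrogen of its own, and C6 is double-bonded to C4. C4 bears two methyl groups, and one of them is C9, with H9 among its three hydrogens. Now, what does moving H9 from C9 to C10 ask of the carbon chain between them? You can read that straight off the drawing: C9-C4 rises to a double bond, C4-C6 drops to a single bond, and C6-C8 rises to a double bond. And what is new in the product, `[CH2:9]=[C:4](C)/[CH:6]=[C:8](C)\[N:3]=[CH:10]\c1ccc(F)cc1`? The formal charges are gone, C9 is a methylene end, C10 bears the former H9 beside its ring, and the link from C10 to the nitrogen is drawn double. The geometries come from B3LYP-D3(BJ)/def2-SVP; the barriers, electronic energies in the gas phase, count from the reactant at its lowest located minimum. +3.6 kcal/mol: by so much this step's barrier moves from B3LYP-D3(BJ)/def2-SVP, 10.5 kcal/mol, to ωB97M-V/def2-TZVP, 14.1 kcal/mol. In its class the 166 steps computed alike have a median move of +2.8 kcal/mol; eight of ten moves range from +2.0 kcal/mol to +3.6 kcal/mol: this step lies at the upper edge of that span. For a next step of this class computed alike, add the class's median to its barrier at B3LYP-D3(BJ)/def2-SVP and allow 0.8 kcal/mol either way for the barrier at ωB97M-V/def2-TZVP: eight of ten or more of the counted steps lay inside. With nothing added this step's barriers at B3LYP-D3(BJ)/def2-SVP and at ωB97M-V/def2-TZVP lie 3.6 kcal/mol apart; after the median is added the sum, 13.3 kcal/mol, stands 0.8 kcal/mol away, within the allowance. This step is itself among the 166 steps counted.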